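All the forecaster could see was the structures and the two bonds that change; it could see no number of the calculation. Here is what it had in front of it: `c1ccccc1-n1c([C@H](C)NC(=O)c2c3c(cnc2N)cccn3)cc2c([c:7](ccc2)[Cl:6])c1=O.[n-:1]1cccc1>>C[C@H](NC(c1c(N)ncc2cccnc21)=O)c1n(-c2ccccc2)c(=O)c2[c:7](-[n:1]3cccc3)cccc2c1.[Cl-:6]`

In the substrate, Cl6 sits on C7 of a fused ring core, and a phenyl group stands on the lactam nitrogen. The pyrrolide is a five-membered ring that carries the negative charge, and N1 is its nitrogen. In kind, the step is an attack by an anion at an aromatic carbon that bears a halogen. Between the two sides, C7-N1 forms and C7-Cl6 breaks, and chloride comes off as the anion. Three questions stand open: how high the barrier is, how long C7-N1 is at the transition state, and how long C7-Cl6 is there.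

The forecaster judged the pyrrolide a weak nucleophile because its charge would be spread over the five-membered ring. The forecaster thought C7 only moderately activated, since the lactam carbonyl ortho to it would be a weak acceptor of charge. It reasoned that the electrostatic contacts between the partners would be partly lost at the transition state. It expected the weak nucleophile to add to the cost. The forecaster inferred a figure for the barrier from these points. The forecaster reasoned that a weak nucleophile on such a carbon would give a fairly advanced transition state. It expected C7-N1 to be well formed but long. It expected C7-Cl6 to be stretched clearly past its normal length.

Now the calculation. The neural network potential OrbMol v2 provided energies and geometries. Energies are gas-phase electronic energy, measured from the complex of both partners. For the whole step the calculation gives a reaction energy of -27.9 kcal/mol, from start to end of the path, the products lying together as one complex. The step itself carries a barrier of 22.5 kcal/mol. The blind guess of 21.0 kcal/mol for the barrier proved 1.5 kcal/mol too low. A single arrangement and conformer of the partners was followed, and a lower one may exist.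

GFN2-xTB yielded the Wiberg bond orders and the charges. For the new bond, the structures give a C7-N1 separation of 1.41 Å at the path's end. The same pair of atoms has a C7-N1 distance of 2.03 Å in the transition state and a C7-N1 bond order of 0.35. The guess of 1.82 Å for C7-N1 turned out 0.21 Å too short.

The carbon-chlorine bond has C7-Cl6 at 1.73 Å at the start of the path. Next to that stands a C7-Cl6 distance of 1.77 Å in the transition structure, beside a C7-Cl6 bond order of 0.94. The guess of 2.08 Å for C7-Cl6 lay 0.31 Å too long. The potential imitates ωB97M-V in def2-TZVPD. The energy of the saddle point was lowered by three tenths of a kcal/mol, a correction fitted to DFT on steps of this kind.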